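The step as drawn is `CO[C:2](CCCC/[CH:9]=[CH:3]/[CH:7]=[CH2:6])=[CH2:8]>>CO[C@:2]12CCCC[C@@H:9]1[CH:3]=[CH:7][CH2:6][CH2:8]2`. A methoxy group sits on C2, and C2 carries a double bond to the methylene end C8. A chain of four methylene groups links C2 to C9. C9 is one end of a conjugated run of four carbons, C9, C3, C7 and C6, and C6 is a methylene end. The step drawn here, read from left to right, is an intramolecular Diels-Alder reaction. Two bonds form, C6-C8 and C9-C2. C7-C3 rises to a double bond, while C6-C7, C3-C9 and C8-C2 each drop to a single bond. The methoxy group stays on C2, which becomes a ring-fusion carbon bonded to C9. The product `CO[C@@]12CCC=C[C@H]1CCCC2` as drawn holds two six-membered rings that share one carbon-carbon bond, and one of them keeps a double bond.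

The saddle point of this step has a trans ring fusion. It and the minima on both sides were optimised at B3LYP-D3(BJ)/def2-SVP in the gas phase; PBE0-D3(BJ)/def2-SVP and ωB97M-V/def2-TZVP enter as single points on those geometries. What height does the barrier take at the level of the geometry? How far does that number differ at each of the two single-point levels? And what reaction energy belongs to each level?

Unless the sentence names something else, read every energy as electronic energy at B3LYP-D3(BJ)/def2-SVP in the gas phase and every barrier as measured from the reactant at its lowest located minimum. Of the two single-point levels, one keeps the basis set of the geometry's own level, and it comes first. From B3LYP-D3(BJ)/def2-SVP to PBE0-D3(BJ)/def2-SVP//B3LYP-D3(BJ)/def2-SVP the barrier, counted from the reactant at its lowest located minimum, falls by 2.0 kcal/mol; both barriers are in electronic energy in the gas phase. The other level differs in both functional and basis set. From B3LYP-D3(BJ)/def2-SVP to ωB97M-V/def2-TZVP//B3LYP-D3(BJ)/def2-SVP the barrier, counted from the reactant at its lowest located minimum, rises by 6.2 kcal/mol; both barriers are in electronic energy in the gas phase.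

Now the barriers themselves, in the same order of levels. The barrier in electronic energy above the reactant at its lowest located minimum in the gas phase, always with the saddle point and the minima on both sides as optimised at B3LYP-D3(BJ)/def2-SVP, comes to 25.9 kcal/mol at B3LYP-D3(BJ)/def2-SVP, 23.9 kcal/mol at PBE0-D3(BJ)/def2-SVP and 32.1 kcal/mol at ωB97M-V/def2-TZVP.

The two ends of the step remain. The conversion of the open chain into the fused rings has a reaction energy that comes to -34.4 kcal/mol in electronic energy between the reactant and the product, each at its lowest located minimum at B3LYP-D3(BJ)/def2-SVP in the gas phase. The first single point gives a reaction energy that comes to -44.4 kcal/mol in electronic energy between the reactant and the product, each at its lowest located minimum at PBE0-D3(BJ)/def2-SVP//B3LYP-D3(BJ)/def2-SVP in the gas phase. The second single point gives a reaction energy that comes to -37.6 kcal/mol in electronic energy between the reactant and the product, each at its lowest located minimum at ωB97M-V/def2-TZVP//B3LYP-D3(BJ)/def2-SVP in the gas phase.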